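What does "the barrier" of this step mean, and which numbers can stand for it?

In `CC/[CH:6]=[CH:9]\[CH:5]=[CH2:8].CN(C)C(=O)[C:3]#[CH:7]>>CC[C@@H:6]1[CH:9]=[CH:5][CH2:8][CH:7]=[C:3]1C(=O)N(C)C`, an ethyl group sits on C6 and a dimethylamide group sits on C3, while C8 is a methylene end and C7 carries one hydrogen. C6 and C8 are the two ends of the four-carbon chain, and C3 and C7 are the two carbons of the triple bond. Two bonds form, C8-C7 and C6-C3, and the product holds a ring of six carbons. In the same step, C5-C9 rises to a double bond, C8-C5 and C9-C6 drop to single bonds, and C7-C3 drops to a double bond. The step drawn here, read from left to right, is a Diels-Alder reaction with an alkyne as the dienophile. Turning an acyl group about its bond to the alkyne carbon can give more than one saddle point, and only one of them is given here, so its barrier is not shown to be the lowest; a check of eight reactions of amide, aldehyde, trifluoromethyl ketone and diester alkynes (b3lyp-d3bj with def2-svp, up to five starts each) found two to four, the two lowest about the same in height on six, close on two.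

How high does this saddle point stand above the two molecules? What becomes of that height when the kind of energy changes, and what becomes of it when the method changes on the same geometries? Where does the step end?

For the height itself, what follows is electronic energy at ωB97M-V/def2-TZVP on geometries from B3LYP-D3(BJ)/def2-SVP in the gas phase, with each barrier counted from the separated molecules, wherever nothing else is named. On that footing the step has a barrier that comes to 22.6 kcal/mol in electronic energy above the separated molecules at ωB97M-V/def2-TZVP//B3LYP-D3(BJ)/def2-SVP in the gas phase.

Zero-point energy is the next term, and with it the step shows a barrier that comes to 23.8 kcal/mol in electronic energy with zero-point energy above the separated molecules at ωB97M-V/def2-TZVP//B3LYP-D3(BJ)/def2-SVP in the gas phase. Enthalpy is the term after that, with a barrier that comes to 23.2 kcal/mol in enthalpy above the separated molecules at ωB97M-V/def2-TZVP//B3LYP-D3(BJ)/def2-SVP in the gas phase.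

The next quantity is the one that enters the rate of the step: the difference between the saddle point and the separated reactants at a given temperature and standard state, with all thermal terms counted in. Here the calculation arrives at a barrier that comes to 36.9 kcal/mol in free energy (harmonic, 1 atm) above the separated molecules at ωB97M-V/def2-TZVP//B3LYP-D3(BJ)/def2-SVP in the gas phase. The treatment of the low modes is a further choice, and it yields a barrier that comes to 37.7 kcal/mol in free energy (low modes after Grimme, 1 atm) above the separated molecules at ωB97M-V/def2-TZVP//B3LYP-D3(BJ)/def2-SVP in the gas phase. A change of standard state brings a barrier that comes to 35.0 kcal/mol in free energy (harmonic, 1 M) above the separated molecules at ωB97M-V/def2-TZVP//B3LYP-D3(BJ)/def2-SVP in the gas phase, and with the other treatment of low modes a barrier that comes to 35.8 kcal/mol in free energy (low modes after Grimme, 1 M) above the separated molecules at ωB97M-V/def2-TZVP//B3LYP-D3(BJ)/def2-SVP in the gas phase. The same comparison can be made on the method that supplied the geometries. At B3LYP-D3(BJ)/def2-SVP in the gas phase, free energy (low modes after Grimme, 1 atm) in place of electronic energy raises the barrier, counted from the separated molecules, by 15.1 kcal/mol.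

The geometries can now stay fixed while the method for the energy changes. On the geometries optimised at B3LYP-D3(BJ)/def2-SVP, the saddle point's and those of the minima on both sides, the barrier in electronic energy above the separated molecules in the gas phase comes to 15.5 kcal/mol at B3LYP-D3(BJ)/def2-SVP, 25.6 kcal/mol at B3LYP/6-31G(d), 21.1 kcal/mol at M06-2X/6-311+G(d,p), 23.5 kcal/mol at ωB97X-D/def2-TZVP and 22.6 kcal/mol at ωB97M-V/def2-TZVP. Taken one at a time, going from B3LYP-D3(BJ)/def2-SVP to B3LYP/6-31G(d)//B3LYP-D3(BJ)/def2-SVP, in electronic energy in the gas phase, raises the barrier, counted from the separated molecules, by 10.1 kcal/mol; going from B3LYP-D3(BJ)/def2-SVP to M06-2X/6-311+G(d,p)//B3LYP-D3(BJ)/def2-SVP, in electronic energy in the gas phase, raises the barrier, counted from the separated molecules, by 5.6 kcal/mol; and going from B3LYP-D3(BJ)/def2-SVP to ωB97X-D/def2-TZVP//B3LYP-D3(BJ)/def2-SVP, in electronic energy in the gas phase, raises the barrier, counted from the separated molecules, by 8.0 kcal/mol.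

That leaves the end of the path, the ring `CC[C@@H]1C=CCC=C1C(=O)N(C)C`. The step has a reaction energy that comes to -60.0 kcal/mol in electronic energy between the minima at the two ends of the path at B3LYP-D3(BJ)/def2-SVP in the gas phase. It also has a reaction energy that comes to -60.6 kcal/mol in electronic energy between the minima at the two ends of the path at ωB97M-V/def2-TZVP//B3LYP-D3(BJ)/def2-SVP in the gas phase.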